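`[H]/N=[C:5](/[N:7](C)[C:2](=C)N)[N:9](C)N`

C5 carries three nitrogens: one joined to it by a double bond and bearing only a hydrogen, then N7 and N9. N7 bears a methyl group and links on to C2, which carries an amino group and a methylene end. N9 bears a methyl group and an amino group.

Where do these groups end up? The step as drawn is `[H]/N=[C:5](/[N:7](C)[C:2](=C)N)[N:9](C)N>>C[N:7]=[C:5]=N.C=[C:2](N)[N:9](C)N`. On the right stand two molecules. In one, N7 keeps its methyl group and is joined to C5, which keeps its nitrogen with the hydrogen. In the other, C2 keeps its amino group and methylene end and now carries N9 with both of its groups.

Which bonds have to change? Two bonds break, N7-C2 and N9-C5, and one forms, N9-C2. N7-C5 rises to a double bond. So N9 passes from C5 to C2, while N7 parts from C2.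

What shape does the passage take? The saddle point and the minima on both sides were optimised at B3LYP-D3(BJ)/def2-SVP in the gas phase, and every other level here is a single point on those geometries. In the optimised saddle point, the reacting atoms C2, N7, C5 and N9 form a ring of four atoms.

How high is the barrier at the level of the geometries, and what is the reaction energy? Unless something else is named, an energy here is an electronic energy at B3LYP-D3(BJ)/def2-SVP in the gas phase, and a barrier is counted from the minimum at the reactant end of the path. The calculation arrives at a barrier in electronic energy above the minimum at the reactant end of the path at B3LYP-D3(BJ)/def2-SVP in the gas phase that comes to 64.8 kcal/mol. Beside it stands a 9.8 kcal/mol reaction energy in electronic energy between the minima at the two ends of the path at B3LYP-D3(BJ)/def2-SVP in the gas phase.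

What do the single points make of this step? Take B3LYP/def2-SVP, whose name differs from that of the geometry's level by the dispersion label alone. Its barrier is a barrier in electronic energy above the minimum at the reactant end of the path at B3LYP/def2-SVP//B3LYP-D3(BJ)/def2-SVP in the gas phase that comes to 65.2 kcal/mol. The ends of the path are separated by an 8.3 kcal/mol reaction energy in electronic energy between the minima at the two ends of the path at B3LYP/def2-SVP//B3LYP-D3(BJ)/def2-SVP in the gas phase. Going from B3LYP-D3(BJ)/def2-SVP to B3LYP/def2-SVP//B3LYP-D3(BJ)/def2-SVP, in electronic energy in the gas phase, moves the barrier, counted from the minimum at the reactant end of the path, by 0.4 kcal/mol, which counts as about the same.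

One level remains, with another functional and another basis set. What does ωB97M-V/def2-TZVP give? On the same geometries it yields a barrier in electronic energy above the minimum at the reactant end of the path at ωB97M-V/def2-TZVP//B3LYP-D3(BJ)/def2-SVP in the gas phase that comes to 64.3 kcal/mol. For the two sides of the step there is an 11.1 kcal/mol reaction energy in electronic energy between the minima at the two ends of the path at ωB97M-V/def2-TZVP//B3LYP-D3(BJ)/def2-SVP in the gas phase. Going from B3LYP-D3(BJ)/def2-SVP to ωB97M-V/def2-TZVP//B3LYP-D3(BJ)/def2-SVP, in electronic energy in the gas phase, moves the barrier, counted from the minimum at the reactant end of the path, by 0.4 kcal/mol, which counts as about the same.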